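The bonds to be made and broken carry their atom labels in `CCC[CH2:2][C:3](=O)[CH:9]=[N+:5]=[N-:1]>>CCC[CH2:2][CH:9]=[C:3]=O.[N:5]#[N:1]`. As drawn, from left to right, this step is a Wolff rearrangement. C2-C9 forms, and C2-C3 and C9-N5 break. Two further bonds change in the same step: C3-C9 rises to a double bond, and N5-N1, a double bond as drawn, becomes the triple bond of dinitrogen.

The reactant `CCC[CH2:2][C:3](=O)[CH:9]=[N+:5]=[N-:1]` is an alpha-diazo ketone, an open chain with no ring. C3 is its carbonyl carbon, and it bears the oxygen, the methylene carbon C2 and the diazo carbon C9. C2 belongs to an unbranched butyl group: it carries two hydrogens and the remaining three carbons of that chain. C9 carries one hydrogen and no alkyl group, and its double bond runs to N5. N5 bears the formal positive charge, and the terminal N1 bears the formal negative charge. The reactant as a whole is neutral. Every atom on the right of the reaction comes from this one molecule, and each hydrogen stays on its carbon.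

Two molecules stand on the right. `CCC[CH2:2][CH:9]=[C:3]=O` is a ketene: C9 bears the butyl group through the new C2-C9 bond and is doubly bonded to C3, and C3 now holds the oxygen and C9 alone, in a chain of two cumulated double bonds. `[N:5]#[N:1]` is dinitrogen, made of N5 and N1 and free of formal charge.

On geometries from B3LYP-D3(BJ)/def2-SVP throughout: electronic energies in the gas phase, with barriers from the reactant at its lowest located minimum. 37.6 kcal/mol at M06-2X/def2-TZVP, 33.6 kcal/mol at ωB97M-V/def2-TZVP: this step's barrier moves by -4.0 kcal/mol between the two. Eight of ten of the 97 steps of its class computed alike show a move between -4.3 kcal/mol and -3.7 kcal/mol, with a median of -4.0 kcal/mol: this step lies inside that span. The barrier at M06-2X/def2-TZVP with the class's median added came within 0.3 kcal/mol of the barrier at ωB97M-V/def2-TZVP in eight of ten or more of these steps: allow for as much on a next step of the class. Tried on this step: 33.6 kcal/mol expected, 33.6 kcal/mol found at ωB97M-V/def2-TZVP: off by 0.0 kcal/mol, inside the allowance.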